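The forecaster thought first of a ring closing across a ring. The reactant `C[C:9]1=[C:7](O)C[N:2]=[CH:5]1` is a five-membered ring in which C7 bears the hydroxyl group and C9 the methyl group. The chain runs from C7 through C9 and C5 to N2, and a methylene group joins N2 back to C7. In the product `C[C:9]1=[CH:5][N:2]2C[C:7]21O` the bond C7-N2 forms, so a four-membered ring and a three-membered ring share that edge.

What has to be known before a barrier can be guessed? The forecaster reasoned that the step is a four-electron closure of the chain from C7 to N2. It reasoned that such a closure wants its ends to twist, and that the methylene bridge would lock the ends against that twist. The overlap at the new bond was therefore expected to be poor, and the distortion needed to bring the two atoms within reach was expected to be severe. In the forecaster's view the hydroxyl and methyl groups would give no help. On the energy balance, the forecaster argued that making two small rings out of one ordinary ring should cost a great deal. The forecaster inferred that the transition state should look like the product, that the forming bond should already be short there, and that the barrier should be very high.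

Now the calculation, one question at a time. Does the path have a stop on the way? In the calculation the path runs in one stage, and the saddle point carries a single imaginary frequency of 538i cm-1. The reacting atoms C7 and N2 make a ring of three atoms there with the bridging carbon.

How close have the two atoms come? The optimised saddle point shows a C7-N2 distance of 1.94 Å at the transition state, to be set beside a C7-N2 distance of 1.50 Å at the product end of the path. On that distance, the blind forecast of 1.95 Å for C7-N2 at the transition state was 0.01 Å too long, which counts as a hit.

A distance alone does not say how much bond there is, so a definition is needed: the bond orders are of Wiberg's kind, in the IAO basis and the charges are IAO charges, at B3LYP-D3(BJ)/def2-SVP. By that count the saddle point has C7-N2 with a bond order of 0.48 at the transition state, and along the chain it has C7-C9 with a bond order of 0.97, C9-C5 with a bond order of 1.64 and C5-N2 with a bond order of 1.18. What do the two ends carry while this happens? The computed charges give C7 with a charge of 0.20 e at the reactant end of the path and N2 with a charge of -0.31 e. Then come C7 with a charge of 0.35 e at the transition state and N2 with a charge of -0.45 e. Where on the way from reactant to product does all this place the saddle point? As a share of the whole change, C7-N2 stands at 48% of its change in bond order. The blind forecast that the transition state would be late does not hold: this is a central transition state.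

What remains is the energy, and that needs a convention before any value: unless something else is named, an energy here is an electronic energy at M06-2X/def2-TZVP on geometries from B3LYP-D3(BJ)/def2-SVP in the gas phase, and a barrier is counted from the minimum at the reactant end of the path. What does the closed product cost? The two ends of the path are separated by a 51.6 kcal/mol reaction energy in electronic energy between the minima at the two ends of the path at M06-2X/def2-TZVP//B3LYP-D3(BJ)/def2-SVP in the gas phase. How high is the climb to the saddle point? The answer from the computed energies is a barrier in electronic energy above the minimum at the reactant end of the path at M06-2X/def2-TZVP//B3LYP-D3(BJ)/def2-SVP in the gas phase that comes to 70.9 kcal/mol. Against this value, the blind forecast of 50.0 kcal/mol for the barrier in electronic energy above the minimum at the reactant end of the path at M06-2X/def2-TZVP//B3LYP-D3(BJ)/def2-SVP in the gas phase was 20.9 kcal/mol too low.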